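Two new bonds have to be made in `C=CC[N+:8](=[CH2:6])[O-:2].CC(C)O[CH:3]=[CH2:1]>>C=CC[N:8]1[CH2:6][CH2:1][C@H:3](OC(C)C)[O:2]1`: C6-C1 and O2-C3 form. C6-N8 drops to a single bond, and C1-C3 drops to a single bond. No bond is drawn as breaking. C6 is the methylene end of the carbon-nitrogen double bond, N8 carries the allyl group and a formal positive charge, and O2 carries a formal negative charge. In the alkene, C3 bears the isopropoxy group and C1 is the terminal methylene carbon. The drawn product has N8, C6, C1, C3 and O2 in a five-membered ring. The step drawn here, read from left to right, is a 1,3-dipolar cycloaddition of a nitrone to an alkene.

The saddle point and the minima on both sides were optimised at B3LYP-D3(BJ)/def2-SVP in the gas phase. At the saddle point the reacting atoms form a ring of five atoms, and its shape is exo, with isopropoxy as the reference group. How high is the barrier on these structures, and what does each further level give on them? How far does each value stand from the one at the level of the geometry?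

Unless something else is named, barriers are counted from the separated molecules and given in electronic energy, in the gas phase, at B3LYP-D3(BJ)/def2-SVP. The calculation starts from a barrier of 3.9 kcal/mol at B3LYP-D3(BJ)/def2-SVP in the gas phase, in electronic energy, above the separated molecules. Keeping the basis set and removing the dispersion term gives a barrier of 10.3 kcal/mol at B3LYP/def2-SVP//B3LYP-D3(BJ)/def2-SVP in the gas phase, in electronic energy, above the separated molecules. Keeping the functional and exchanging the basis set yields a barrier of 3.9 kcal/mol at B3LYP-D3(BJ)/6-31G(d)//B3LYP-D3(BJ)/def2-SVP in the gas phase, in electronic energy, above the separated molecules. A second functional on the same structures comes to a barrier of 6.9 kcal/mol at ωB97X-D/def2-SVP//B3LYP-D3(BJ)/def2-SVP in the gas phase, in electronic energy, above the separated molecules. On another basis set this functional gives a barrier of 9.6 kcal/mol at ωB97X-D/6-311+G(d,p)//B3LYP-D3(BJ)/def2-SVP in the gas phase, in electronic energy, above the separated molecules. A third functional, with its own basis set, yields a barrier of 10.9 kcal/mol at M06-2X/def2-TZVP//B3LYP-D3(BJ)/def2-SVP in the gas phase, in electronic energy, above the separated molecules.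

Where does the product side lie relative to the two reactants? The level of the geometry gives a reaction energy of -37.1 kcal/mol at B3LYP-D3(BJ)/def2-SVP in the gas phase, in electronic energy, between the separate, relaxed molecules of the two sides. The single points, in the same sequence, start with a reaction energy of -31.0 kcal/mol at B3LYP/def2-SVP//B3LYP-D3(BJ)/def2-SVP in the gas phase, in electronic energy, between the separate, relaxed molecules of the two sides, and next comes a reaction energy of -39.7 kcal/mol at B3LYP-D3(BJ)/6-31G(d)//B3LYP-D3(BJ)/def2-SVP in the gas phase, in electronic energy, between the separate, relaxed molecules of the two sides. The second functional gives a reaction energy of -44.0 kcal/mol at ωB97X-D/def2-SVP//B3LYP-D3(BJ)/def2-SVP in the gas phase, in electronic energy, between the separate, relaxed molecules of the two sides, and on its other basis set a reaction energy of -38.8 kcal/mol at ωB97X-D/6-311+G(d,p)//B3LYP-D3(BJ)/def2-SVP in the gas phase, in electronic energy, between the separate, relaxed molecules of the two sides. The third functional gives a reaction energy of -39.1 kcal/mol at M06-2X/def2-TZVP//B3LYP-D3(BJ)/def2-SVP in the gas phase, in electronic energy, between the separate, relaxed molecules of the two sides.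

The barriers can now be set against the level of the geometry, one at a time. For the dispersion term, at B3LYP-D3(BJ)/def2-SVP, in electronic energy, the D3(BJ) dispersion term lowers the barrier, counted from the separated molecules, by 6.4 kcal/mol. For the exchange of basis set, set against B3LYP-D3(BJ)/def2-SVP, B3LYP-D3(BJ)/6-31G(d)//B3LYP-D3(BJ)/def2-SVP moves the barrier, counted from the separated molecules, by 0.0 kcal/mol: the two values count as about the same; both barriers are in electronic energy in the gas phase. For the second functional, set against B3LYP-D3(BJ)/def2-SVP, ωB97X-D/def2-SVP//B3LYP-D3(BJ)/def2-SVP raises the barrier, counted from the separated molecules, by 3.0 kcal/mol; both barriers are in electronic energy in the gas phase. With its other basis set, set against B3LYP-D3(BJ)/def2-SVP, ωB97X-D/6-311+G(d,p)//B3LYP-D3(BJ)/def2-SVP raises the barrier, counted from the separated molecules, by 5.7 kcal/mol; both barriers are in electronic energy in the gas phase. For the third functional, set against B3LYP-D3(BJ)/def2-SVP, M06-2X/def2-TZVP//B3LYP-D3(BJ)/def2-SVP raises the barrier, counted from the separated molecules, by 7.0 kcal/mol; both barriers are in electronic energy in the gas phase.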